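`COC(=O)[C:4](C#N)=[N+:8]=[N-:3].FC(F)(F)[C:6]#[CH:7]`

Five atoms, C4, N8, N3, C7 and C6, make up the ring in which the bonds change: `COC(=O)[C:4](C#N)=[N+:8]=[N-:3].FC(F)(F)[C:6]#[CH:7]>>COC(=O)[C@@:4]1(C#N)[N:8]=[N:3][CH:7]=[C:6]1C(F)(F)F`. The step drawn here, read from left to right, is a 1,3-dipolar cycloaddition of a diazo compound to an alkyne. In the diazo compound `COC(=O)[C:4](C#N)=[N+:8]=[N-:3]`, the carbon C4 bears a methyl ester group and a cyano group, and the diazo unit runs from C4 through N8 to the terminal atom N3. N8 carries the formal positive charge of this molecule and N3 the formal negative charge. The alkyne `[CH:7]#[C:6]C(F)(F)F` has its triple bond between C6 and C7, with a trifluoromethyl group on C6 and a hydrogen on C7. The product `COC(=O)[C@@:4]1(C#N)[N:8]=[N:3][CH:7]=[C:6]1C(F)(F)F` is one molecule, a five-membered ring of three carbons and two nitrogens, and it has no formal charges. Two bonds are new on the product side, C4-C6 and N3-C7. Each joins an end of the diazo unit to an end of the alkyne: C4 is bonded to the carbon that bears the trifluoromethyl group, and N3 to the carbon that bears the hydrogen. No pair of atoms bonded on the reactant side is parted on the product side. C4-N8 drops to a single bond, and C6-C7, triple in the alkyne, is a double bond in the ring. C4 ends as a stereocentre with four different neighbours, the ester group, the cyano group, N8 and C6, and the product is drawn as one of its two mirror-image forms. For both reaction energies the reactant side's energy is taken off the product side's: a difference between the separate, relaxed molecules of the two sides; everything here is at B3LYP-D3(BJ)/def2-SVP in the gas phase, the geometries and harmonic frequencies too; throughout this class two molecules become one. In electronic energy the reaction energy is -42.1 kcal/mol, with zero-point energy -38.5 kcal/mol: this step's correction comes to +3.6 kcal/mol. Zero-point energy is what vibrations hold even at absolute zero; two molecules end as one, so free motion has turned into further vibrations, and the product side holds more zero-point energy. Whatever the class, over 22,029 computed steps in which two molecules become one, the largest with 28 non-hydrogen atoms, the median of the corrections is +4.5 kcal/mol and four in five fall between +3.4 kcal/mol and +5.6 kcal/mol; without a class to go by, the estimate is the electronic reaction energy plus 4.5 kcal/mol, give or take 1.1 kcal/mol. That margin comes from the classes counted, most of them cycloadditions, and holds less often outside them. Within the class, over 479 counted steps, the correction has its median at +4.5 kcal/mol; +3.7 kcal/mol to +5.4 kcal/mol holds four of five; this step lies under that range. To estimate the reaction energy with zero-point energy of a further step of this class, add 4.5 kcal/mol to its electronic reaction energy and allow 0.9 kcal/mol (how far that range reaches from its median); neither margin says how accurate a reaction energy is at this level: each measures the spread of the correction. On this step, by the count of molecules alone, -42.1 kcal/mol plus 4.5 kcal/mol gives -37.6 kcal/mol, 0.9 kcal/mol from the computed -38.5 kcal/mol: inside the count's margin of 1.1 kcal/mol. By the class's rule the estimate is -42.1 kcal/mol plus 4.5 kcal/mol, or -37.6 kcal/mol: a gap of 0.9 kcal/mol to the computed -38.5 kcal/mol, inside that rule's margin of 0.9 kcal/mol; of the two rules neither lands nearer; a step beyond the end of the class's range that lies nearer the median can still lie inside the class's margin, which is that range's longer side.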